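Groups first: in `CC(C)[CH:5]=[C:3]=O.CC(C)[CH:7]=[O:1]>>CC(C)[C@@H:5]1[C:3](=O)[O:1][C@@H:7]1C(C)C` an isopropyl group sits on C5 and another on C7, and each of those two carbons also bears one hydrogen. As drawn, from left to right, this step is a [2+2] cycloaddition of a ketene with a carbonyl compound to a beta-lactone.

The ketene is `CC(C)[CH:5]=[C:3]=O`. C5 is doubly bonded to C3, and C3 is doubly bonded to an oxygen of its own, one that carries no label. C3 bears no hydrogen and no alkyl group: its neighbours are C5 and that oxygen. The aldehyde is `CC(C)[CH:7]=[O:1]`. C7 is doubly bonded to O1 and holds its hydrogen and its isopropyl group. Neither molecule has a ring, neither has a formal charge, and every atom of both turns up in the product, with no small molecule lost.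

Two bonds form, each joining one molecule to the other. C5-C7 links the ketene carbon bearing the isopropyl group to the aldehyde carbon. C3-O1 links the ketene carbon bearing the oxygen to the aldehyde oxygen. No bond breaks outright. C5-C3 drops to a single bond, and C7-O1 drops to a single bond. The unlabelled oxygen on C3 keeps its double bond.

The product `CC(C)[C@H:7]1[O:1][C:3](=O)[C@H:5]1C(C)C` has a new four-membered ring made of C5, C3, O1 and C7, with one oxygen in the ring. C3 now bears that unlabelled oxygen as a carbonyl group outside the ring, and C5 and C7 are now stereocentres, each with its hydrogen and its isopropyl group.

In this class two molecules meet at the saddle point; level, geometries and harmonic frequencies: B3LYP-D3(BJ)/def2-SVP, gas phase; both barriers count from the separated molecules. Zero-point energy is what a molecule's vibrations keep at absolute zero; a barrier takes in its change from starting point to saddle point. This reaction's barrier: 19.9 kcal/mol in electronic energy, 21.4 kcal/mol with zero-point energy; the correction is +1.5 kcal/mol. 380 reactions of the class are counted: their median correction is +1.6 kcal/mol, and four of five run from +1.2 kcal/mol to +1.9 kcal/mol. What to try on a further reaction of the class: add 1.6 kcal/mol, allow a margin of 0.4 kcal/mol; at least four cases in five stayed inside that. This reaction's own sum, 21.5 kcal/mol, misses the computed 21.4 kcal/mol by 0.1 kcal/mol: inside the margin.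

How often such an estimate holds was counted on some computed cases of the class; for further cases it may hold less often.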